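Bonds to account for in `CC(=O)Oc1cc(C)c[n:7]c1.C[C:3](=[O:1])[O:9][OH:2]>>CC(=O)Oc1cc(C)c[n+:7]([O-:2])c1.C[C:3]([OH:1])=[O:9]`: N7-O2 and H2-O1 form, O2-H2 and O2-O9 break. O2 starts on the peracid, between O9 and H2, and ends on the ring nitrogen N7. On the right, N7 carries the plus charge and O2 the minus charge. H2 ends on O1. C3-O1 drops to a single bond, and O9-C3 rises to a double bond. The ester group and the methyl group on the ring are the same on both sides. The step drawn here, read from left to right, is an oxidation of a pyridine at nitrogen to its N-oxide by a peracid.

The saddle point and the minima on both sides were optimised at B3LYP-D3(BJ)/def2-SVP, and every other level here is a single point on those geometries. Open for me: how high is the saddle point over the separated molecules, and how far does that number differ from level to level? And what about the reaction energy? The setting, unless another is named: electronic energy, B3LYP-D3(BJ)/def2-SVP, the gas phase, with a barrier measured from the separated molecules.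

Shifts first, one level at a time. Basis set first, with the functional unchanged: set against B3LYP-D3(BJ)/def2-SVP, B3LYP-D3(BJ)/def2-TZVP//B3LYP-D3(BJ)/def2-SVP raises the barrier, counted from the separated molecules, by 1.3 kcal/mol; both barriers are in electronic energy in the gas phase. Now the basis set stays and the functional changes: set against B3LYP-D3(BJ)/def2-SVP, PBE0-D3(BJ)/def2-SVP//B3LYP-D3(BJ)/def2-SVP raises the barrier, counted from the separated molecules, by 3.5 kcal/mol; both barriers are in electronic energy in the gas phase. A third functional on that same basis set: set against B3LYP-D3(BJ)/def2-SVP, ωB97X-D/def2-SVP//B3LYP-D3(BJ)/def2-SVP raises the barrier, counted from the separated molecules, by 8.5 kcal/mol; both barriers are in electronic energy in the gas phase. That third functional again, now on the basis set of the first shift: set against B3LYP-D3(BJ)/def2-SVP, ωB97X-D/def2-TZVP//B3LYP-D3(BJ)/def2-SVP raises the barrier, counted from the separated molecules, by 10.0 kcal/mol; both barriers are in electronic energy in the gas phase. Finally, a level that differs in both functional and basis set: set against B3LYP-D3(BJ)/def2-SVP, M06-2X/6-31G(d)//B3LYP-D3(BJ)/def2-SVP raises the barrier, counted from the separated molecules, by 13.1 kcal/mol; both barriers are in electronic energy in the gas phase.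

Now the barriers themselves, in the same order. The shifts start from a barrier that comes to 12.4 kcal/mol in electronic energy above the separated molecules at B3LYP-D3(BJ)/def2-SVP in the gas phase. Next, the calculation has a barrier that comes to 13.7 kcal/mol in electronic energy above the separated molecules at B3LYP-D3(BJ)/def2-TZVP//B3LYP-D3(BJ)/def2-SVP in the gas phase. Then comes a barrier that comes to 15.9 kcal/mol in electronic energy above the separated molecules at PBE0-D3(BJ)/def2-SVP//B3LYP-D3(BJ)/def2-SVP in the gas phase. The third functional gives a barrier that comes to 20.9 kcal/mol in electronic energy above the separated molecules at ωB97X-D/def2-SVP//B3LYP-D3(BJ)/def2-SVP in the gas phase. On the other basis set it gives a barrier that comes to 22.4 kcal/mol in electronic energy above the separated molecules at ωB97X-D/def2-TZVP//B3LYP-D3(BJ)/def2-SVP in the gas phase. The row closes with a barrier that comes to 25.5 kcal/mol in electronic energy above the separated molecules at M06-2X/6-31G(d)//B3LYP-D3(BJ)/def2-SVP in the gas phase.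

Now the reaction energies, again in that order. The two levels of the first functional give a -24.9 kcal/mol reaction energy in electronic energy between the separate, relaxed molecules of the two sides at B3LYP-D3(BJ)/def2-SVP in the gas phase and a -24.2 kcal/mol reaction energy in electronic energy between the separate, relaxed molecules of the two sides at B3LYP-D3(BJ)/def2-TZVP//B3LYP-D3(BJ)/def2-SVP in the gas phase. The second functional comes out at a -26.7 kcal/mol reaction energy in electronic energy between the separate, relaxed molecules of the two sides at PBE0-D3(BJ)/def2-SVP//B3LYP-D3(BJ)/def2-SVP in the gas phase. The third has a -25.2 kcal/mol reaction energy in electronic energy between the separate, relaxed molecules of the two sides at ωB97X-D/def2-SVP//B3LYP-D3(BJ)/def2-SVP in the gas phase and a -24.4 kcal/mol reaction energy in electronic energy between the separate, relaxed molecules of the two sides at ωB97X-D/def2-TZVP//B3LYP-D3(BJ)/def2-SVP in the gas phase. Closing the row, the calculation has a -20.7 kcal/mol reaction energy in electronic energy between the separate, relaxed molecules of the two sides at M06-2X/6-31G(d)//B3LYP-D3(BJ)/def2-SVP in the gas phase.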